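`CCC[C@H:5]1[CH2:1][C:3](=O)[O:6]1`

A propyl chain sits on C5 in the reaction as drawn, `CCC[C@H:5]1[CH2:1][C:3](=O)[O:6]1>>CCC[CH:5]=[O:6].O=[C:3]=[CH2:1]`. C5 also carries one hydrogen and is the one stereocentre of the reactant, while its ring neighbour C1 is a methylene group with two hydrogens. The step drawn here, read from left to right, is a [2+2] cycloreversion of a beta-lactone to a ketene and a carbonyl compound.

The ring of `CCC[C@H:5]1[CH2:1][C:3](=O)[O:6]1` has four members, and going round it one meets C1, C3, O6 and C5 in turn. C3 is the carbonyl carbon, with its carbonyl oxygen outside the ring. O6 is the ring oxygen that links C3 to C5, so C3 and O6 belong to a cyclic ester. C1 is the carbon between that carbonyl carbon and C5. Two bonds of the ring break, and they are the two that share no atom: C1-C5, a carbon-carbon bond, and O6-C3, the single bond between the ring oxygen and the carbonyl carbon. The other two ring bonds stay in place and each rises to a double bond, so the ring opens into two separate molecules and no hydrogen changes its atom. C5-O6 is the new double bond of the aldehyde `CCC[CH:5]=[O:6]`, butanal, where C5 bears the propyl chain and its hydrogen and is a stereocentre no longer. C1-C3 is the new double bond of the ketene `[CH2:1]=[C:3]=O`, where C3 now bears two double bonds, one to C1 and one to its carbonyl oxygen.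

On geometries from B3LYP-D3(BJ)/def2-SVP throughout: electronic energies in the gas phase, with barriers from the reactant at its lowest located minimum. From B3LYP-D3(BJ)/def2-SVP to B3LYP-D3(BJ)/def2-TZVP this step's barrier goes from 54.1 kcal/mol to 51.3 kcal/mol: by -2.8 kcal/mol. Eight of ten of the 161 steps of its class computed alike show a move between -3.6 kcal/mol and -2.3 kcal/mol, with a median of -2.7 kcal/mol: this step lies inside that span. In eight of ten or more of these steps the class's median, added to the barrier at B3LYP-D3(BJ)/def2-SVP, gave the barrier at B3LYP-D3(BJ)/def2-TZVP to within 0.9 kcal/mol: on a next step of the class computed alike allow for that much. For this step too the sum came within the allowance: 51.4 kcal/mol, 0.1 kcal/mol from its barrier at B3LYP-D3(BJ)/def2-TZVP.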